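The drawn structures come first: `c1(cc(ccc1)F)O[C@H:2]([c:4]1ccccc1)C1CCCC1.O=C1[N:7]([O:3])C(=O)c2c1cccc2>>C1CC([C:2]([c:4]2ccccc2)Oc2cc(ccc2)F)CC1.[OH:3][N:7]1C(=O)c2c(C1=O)cccc2`. On the left, C2 carries H2, the phenyl ring through C4, a cyclopentyl ring and an ether oxygen that links it to a fluorinated benzene ring. The partner is the phthalimide oxyl, with O3 bonded to N7 of the imide. On the right, the former H2 sits on O3 and C2 has lost it. So the C2-H2 bond breaks and the H2-O3 bond forms.

As drawn, the step is a hydrogen atom transfer to the phthalimide N-oxyl radical.

The forecaster had the structures, the changing bonds, the method and what was asked, but no number. How high should the barrier be? The forecaster reasoned that a radical at C2 would be stabilised by the ring at C4 and by the lone pair on the ether oxygen. It expected the fluorinated aryl group to reduce that donation slightly. It judged the C2-H2 bond weak and the H2-O3 bond fairly strong. The forecaster thought the oxyl oxygen electrophilic and C2 electron-rich, so charge transfer toward the imide should help the transition state. Against this, the forecaster argued that the groups on C2 would hinder the approach of O3. It also reasoned that aligning the C2-H2 bond with the phenyl ring would cost some energy. It expected the two partners to bind well to each other, and that binding should raise the barrier. The forecaster judged the barrier from these points together.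

What should the transition state look like? The forecaster pictured H2 between C2 and O3 with a stretched C2-H2 bond. It reasoned that bonds between oxygen and hydrogen were intrinsically shorter than bonds between carbon and hydrogen, so the forming H2-O3 distance should be slightly shorter.

Behind both geometries and energies stands the neural network potential OrbMol v2. The potential approximates ωB97M-V/def2-TZVPD. A small network trained on similar steps at the potential's target DFT level corrected the electronic energies. For the energies, gas-phase electronic energy is meant, measured from the complex of both partners.

What does the step cost? This step has a 4.8 kcal/mol reaction energy, from start to end of the path, with the products still together as one complex. The climb comes out as an activation barrier of 21.0 kcal/mol. The blind guess of 13.0 kcal/mol for the barrier lies 8.0 kcal/mol under the calculated value. One arrangement and conformer of the partners was followed, and a lower one may exist.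

How do the bonds next to the reacting hydrogen look across the three structures? On the side of the substrate, the computation gives C2-C4 of length 1.52 Å at the reactant end of the path, C2-C4 at 1.49 Å at the saddle and C2-C4 at 1.42 Å at the path's end. On the side of the phthalimide oxyl, the optimised structures have N7-O3 at 1.25 Å in the path's first minimum, N7-O3 at 1.32 Å at the saddle and N7-O3 at 1.36 Å in the path's last minimum.

How far does H2 stand from C2? The reactant has a C2-H2 distance of 1.10 Å at the reactant end, and the saddle point shows C2-H2 measuring 1.31 Å in the transition structure. The forecast of 1.29 Å for C2-H2 is 0.02 Å shorter than the calculated value.

And how far does H2 stand from O3? The product has an H2-O3 length of 0.97 Å at the product end of the path, while the saddle point shows H2-O3 measuring 1.26 Å at the saddle point. As to this distance, the guess of 1.22 Å for H2-O3 is 0.04 Å shorter than the calculated value. Zero-point energy is missing from the electronic energies, while a hydrogen moves in this step.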